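The question is which bonds change in `CC(=O)N(C)[C:3]1=[C:5](C)[N:2](C)[C:10](=[O:4])[C:6]1=[O:1]>>CC(=O)N(C)[C:3](/[C:5](C)=[N:2]/C)=[C:6]=[O:1].[C-:10]#[O+:4]`, how far the barrier of this step is corrected, and what margin a further reaction of its class needs. The reactant holds a five-membered ring of N2, C10, C6, C3 and C5. N2 carries a methyl group and is an amide nitrogen, bonded to the carbonyl carbon C10, whose oxygen is O4. C10 is also bonded to C6, a second carbonyl carbon, whose oxygen is O1, so the two carbonyl groups stand next to each other in the ring. C6 is bonded to C3, and C3 is joined to C5 by the one carbon-carbon double bond of the ring. C3 also carries an amide nitrogen outside the ring, which bears a methyl group and an acetyl group. C5 carries a methyl group and closes the ring through its bond to N2.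

As drawn, from left to right, this step is a loss of carbon monoxide from a pyrrole-2,3-dione to an imidoylketene.

Two ring bonds break, N2-C10 and C10-C6, and both belong to C10. This releases C10 with O4 as carbon monoxide, drawn with a formal negative charge on C10 and a formal positive charge on O4, and C10-O4 rises to a triple bond. The ring is gone, and one molecule has become two. The other product, `C/[N:2]=[C:5](\C)[C:3](=[C:6]=[O:1])N(C)C(C)=O`, is an open chain with two new groups. N2-C5 rises to a double bond, which makes an imine whose nitrogen N2 bears the methyl group. C6-C3 rises to a double bond, which makes a ketene with C6 between C3 and O1. C3-C5 drops to a single bond and links these two groups. The amide nitrogen with its methyl and acetyl groups stays on C3, and the methyl group stays on C5.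

B3LYP-D3(BJ)/def2-SVP for energies, geometries and harmonic frequencies alike, an ideal gas at 298.15 K and 1 atm; in this class one molecule passes through the saddle point, and barriers count from the reactant at its lowest located minimum. Added here are the changes in zero-point energy and thermal enthalpy and the entropy term, which is minus the temperature times the change in entropy. The barrier goes from 49.2 kcal/mol in electronic energy to 43.4 kcal/mol in free energy: by -5.8 kcal/mol. The entropy term alone comes to -3.0 kcal/mol: a single molecule keeps its translation and nearly all its rotation on the way to the saddle point. Over 176 counted reactions of the class: a median of -4.8 kcal/mol, -5.5 kcal/mol to -4.2 kcal/mol for four in five; here it lies under that range. Among these reactions a correction of -4.8 kcal/mol brought the electronic barrier to the one in free energy, within a margin of 0.7 kcal/mol, in at least four cases in five. Here: 44.4 kcal/mol with the median correction, 43.4 kcal/mol by the calculation: 1.0 kcal/mol apart, outside the margin.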